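Start with the groups on the reacting atoms, as drawn in `CC[C@@:8]1(c2c(F)c(F)c(F)c(F)c2F)[CH2:3][C:6](=O)[O:5]1>>CC[C:8](c1c(F)c(F)c(F)c(F)c1F)=[O:5].O=[C:6]=[CH2:3]`. Four atoms take part: C8, C3, C6 and O5. C8 is the substituted one. It carries an ethyl group, attached through that group's methylene carbon, and a pentafluorophenyl group, with fluorine on all five free positions of the benzene ring, so both ring carbons next to the point of attachment bear fluorine. With O5 and C3 as its other two neighbours, C8 has four different substituents, and the drawing gives it a defined configuration. C3 is a methylene carbon: two hydrogens, plus its bonds to C8 and C6. C6 is the carbonyl carbon, and it carries an oxygen drawn with a double bond, which has no label because none of its bonds is on the list of changes. O5 is the ring oxygen, bonded to C8 and C6 and carrying nothing else.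

The starting molecule `CC[C@@:8]1(c2c(F)c(F)c(F)c(F)c2F)[CH2:3][C:6](=O)[O:5]1` is a beta-lactone with a four-membered ring. Walking round that ring gives C8, C3, C6, O5 and back to C8.

As drawn, from left to right, this step is a [2+2] cycloreversion of a beta-lactone to a ketene and a carbonyl compound.

Now the bookkeeping, bond by bond. Two bonds break, C3-C8 and O5-C6, and they are opposite sides of the ring. No bond forms between atoms that were unbonded in the lactone. The other two ring bonds stay in place: C3-C6 rises to a double bond, and C8-O5 rises to a double bond. The ring therefore comes apart into two molecules.

One fragment holds C8 and O5, along with the ethyl and pentafluorophenyl groups. This is the ketone `CC[C:8](=[O:5])c1c(F)c(F)c(F)c(F)c1F`, and C8 is now its carbonyl carbon, with three neighbours and no stereocentre. The other fragment holds C3, C6 and the carbonyl oxygen. This is the ketene `[CH2:3]=[C:6]=O`, in which C6 has double bonds to both C3 and that oxygen, and C3 keeps its two hydrogens as the terminal methylene end. No hydrogen changes partner anywhere in the step, and the bonds inside the ethyl and pentafluorophenyl groups are drawn the same on both sides.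

Energies are electronic, at B3LYP-D3(BJ)/def2-SVP in the gas phase, counted from the minimum at the reactant end of the path; how far a bond has come means the share made of its change in Wiberg bond order between the path's two ends. 50.5 kcal/mol is the barrier, +23.1 kcal/mol the reaction energy. The saddle point in numbers: C3-C8 2.36 Å (bond order 0.31) and O5-C6 1.67 Å (bond order 0.55). 58%: so far, on the mean, the two breaking bonds have come at the saddle point; over 143 steps of the class, computed alike, the median is 62%, and the middle eight tenths run from 55% to 68%: this step lies inside that span. Cut in two at their median reaction energy, +25.4 kcal/mol, these steps part so: the less uphill half has its saddle points at a median of 57%, the other half at 65%: in this class the bonds have come less far at the saddle points of the less uphill steps; this step is of the less uphill half. Taken class by class, 87 classes computed alike: the classes' saddle points lie at a median of 27% in the third with the most downhill median reaction energies (-107.9 kcal/mol to -31.5 kcal/mol), 39% in the middle third, 51% in the third at the uphill end (-9.5 kcal/mol to +39.7 kcal/mol); this step's class, at +25.4 kcal/mol, belongs to the last third; for related steps textbooks know this direction, the more downhill the earlier the saddle point, as the Hammond postulate. Within 7 points of the median of this step's class: there lie eight of ten or more of its steps, and so much a next step of the class has to allow for; less far the less uphill that next step is.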